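The problem: for the hydrogen shift `C[C:1](/[N:4]=[CH:7]/C)=[CH2:8]>>C[C:1](=[N+:4]=[C-:7]C)[CH3:8]`, how high is the barrier above the reactant, and where does the transition state stand between the two sides? The answer is wanted in the following convention. The RGD1 data set reports no path followed from this saddle point at a DFT level; it assigned the saddle point to this reaction with a trained classifier. The saddle point and the energies are the set's: electronic energies at B3LYP-D3/TZVP in the gas phase, each side as the set optimised it. Ours, at B3LYP-D3(BJ)/def2-SVP on the set's geometries, are the bond orders (Wiberg, IAO basis) and the IAO charges.

Which bonds change? In the reactant H7 sits on C7, the imine carbon, which also bears a methyl group. C7 is doubly bonded to N4, N4 is singly bonded to C1, and C1 carries a methyl group and the terminal methylene carbon C8. In the product the former H7 sits on C8, which has become a methyl carbon. C7-H7 breaks and C8-H7 forms. C1-C8 drops to a single bond and C1-N4 rises to a double bond. As drawn, the product has a formal negative charge on C7 and a formal positive charge on N4.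

What kind of transition state is this? The reacting atoms C7, N4, C1, C8 and H7 form a ring of five atoms.

What would one expect from the structures alone? The forecaster reasoned that a neutral conjugated system is exchanged for a charge-separated one, so the product should lie well above the reactant. It reasoned that the two methyl groups would help only weakly. The small ring was expected to bend the angle at H7 sharply, which should add to the cost. The forecaster therefore expected a very high barrier. Both partial bonds to H7 were expected to be long, with the forming one guessed slightly shorter than the breaking one.

How high is the climb? The calculation gives a 56.6 kcal/mol barrier above the reactant. On this energy, the blind forecast of 62.0 kcal/mol for the barrier lies 5.4 kcal/mol over the calculated value. The two sides are separated by a reaction energy of 24.7 kcal/mol. The way back has a reverse barrier of 31.9 kcal/mol above the product.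

Where is H7 at the saddle point? The optimised structure has C8-H7 at 1.35 Å and C7-H7 at 1.57 Å at the transition state. The forecast of 1.38 Å for C8-H7 is 0.03 Å longer than the calculated value and counts as a hit. For the breaking bond, the forecast of 1.42 Å for C7-H7 is 0.15 Å shorter than the calculated value and counts as a hit.

How far have the two bonds changed? In bond order, on average the two forming and breaking bonds stand at 57% of their change in bond order, and the transition state is central.

In short: a barrier of 56.6 kcal/mol above the reactant at B3LYP-D3/TZVP; a central transition state.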